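`c1cc([C:4]([CH:6]=[C:9]=[O:3])=[O:1])ccn1.C[C:8]#[C:7]C`

Start with the bonds that have to be made, O1-C8 and C9-C7, and read their atoms off the labelled reaction: `c1cc([C:4]([CH:6]=[C:9]=[O:3])=[O:1])ccn1.C[C:8]#[C:7]C>>C[c:8]1[o:1][c:4](-c2ccncc2)[cH:6][c:9](=[O:3])[c:7]1C`. As drawn, from left to right, this step is a [4+2] cycloaddition of an alpha-oxoketene with an alkyne to a 4H-pyran-4-one.

The left side holds two molecules. One of them, `[O:3]=[C:9]=[CH:6][C:4](=[O:1])c1ccncc1`, is built on a three-carbon chain, C4, C6 and C9. C4 is a ketone carbon: it carries O1 as its carbonyl oxygen and a pyridine ring, attached through the ring carbon across from the nitrogen. C6 bears one hydrogen and is double-bonded to C9. C9 is the ketene carbon, with O3 double-bonded to it. The other molecule, `C[C:8]#[C:7]C`, is a four-carbon alkyne, with C8 and C7 joined by the triple bond and one methyl group on each.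

The right side is a single molecule, `C[c:8]1[o:1][c:4](-c2ccncc2)[cH:6][c:9](=[O:3])[c:7]1C`, and it contains a six-membered ring with one oxygen in it. The new bond O1-C8 ties the ketone oxygen to one alkyne carbon, and the new bond C9-C7 ties the ketene carbon to the other. No bond breaks outright on the way across; the remaining differences are in bond type. O1-C4 drops to a single bond, and so does C6-C9. C4-C6 rises to a double bond. C8-C7, a triple bond on the left, is a double bond on the right. In the ring, C4 keeps the pyridine ring, C6 keeps its hydrogen, and C8 and C7 keep their methyl groups. C9 is now the ring ketone carbon, bearing O3.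

Electronic energies in the gas phase are used throughout; reaction energies are differences between the separate, relaxed molecules of the two sides; the geometries come from B3LYP-D3(BJ)/def2-SVP and stay the same at both levels. At B3LYP-D3(BJ)/def2-SVP this step's reaction energy is -61.9 kcal/mol; at B3LYP-D3(BJ)/def2-TZVP it is -54.4 kcal/mol; that is a shift of +7.5 kcal/mol. In this class, with 277 steps counted, shifts run from +7.0 kcal/mol to +8.8 kcal/mol in eight cases of ten, with a median of +7.7 kcal/mol; this step is among those counted and lies inside that span. On a further step of the class, the reaction energy at B3LYP-D3(BJ)/def2-TZVP is estimated as the one at B3LYP-D3(BJ)/def2-SVP plus 7.7 kcal/mol, allowing 1.1 kcal/mol, that span's farthest reach from its median; what the margin covers is the shift's spread among the counted steps, not the error of either level. This step by the rule: -61.9 kcal/mol plus 7.7 kcal/mol comes to -54.2 kcal/mol, where B3LYP-D3(BJ)/def2-TZVP gives -54.4 kcal/mol; 0.2 kcal/mol apart, inside the margin.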